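A: Start with the rings. A central piperazine ring is joined through a methylene carbon to a benzene ring, and directly by a single bond to a pyridazine ring, which carries a naphthalene and a pyridine ring on neighbouring carbons. `c1(ccncc1)-c1[cH:3][c:7](nnc1-c1c2ccccc2ccc1)[N:2]1[CH2:1][CH2:8][NH:6][C@H:4]([CH2:5]1)[CH2:9]c1ccccc1`

B: The origin of structures and energies is OrbMol v2, which is a neural network potential. Read the piperazine first: N2 is bonded to C5, C1 and C7, where C7 belongs to the pyridazine, while N6 is bonded to C4, C8 and H6. The benzyl group hangs from C4 through C9.

A: And what moves in this large molecule?

B: No bond forms or breaks: this is a piperazine ring leaving its chair. The six atoms of the moving part run C4-C5-N2-C1-C8-N6, and the aromatic rings ride along on C4 and N2.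

A: How do the benzyl group and the hydrogen on N6 stand at the start?

B: C9 on C4 is axial and H6 on N6 is equatorial in the starting chair. The path starts from this chair, which need not be the lower one.

A: Where does the ring go from there?

B: A chair stands at the start and a boat-like form at the end.

A: What happens at N2, which carries the pyridazine, and does the bond to C7 keep the ring plane of that pyridazine?

B: The sum of the three bond angles at N2 moves from about 355° through 360° at the saddle to about 360°. The departure from flat about N2-C7 is about 15° in the transition structure.

A: And N6, with its hydrogen?

B: The total of the bond angles around N6 reads 338° in the transition structure, against about 335° in the chair and about 335° in the boat-like form.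

A: What does the passage cost?

B: Barriers start from the starting minimum, in gas-phase electronic energy. The ring crosses an 8.9 kcal/mol barrier. A single starting conformer lies behind the barrier.

A: And what about the far side of the saddle point?

B: The second minimum sits 3.3 kcal/mol above the first. Leaving it takes a barrier of 5.6 kcal/mol for the way back.

A: Does the path run on to a second chair?

B: The inverted chair lies beyond this step and was not calculated.

A: What reference stands behind these energies?

B: The potential imitates ωB97M-V with def2-TZVPD.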